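`c1ccc(/[CH:3]=[CH:1]/[O:7][CH2:6][CH:8]=[CH2:9])cc1>>c1ccc([C@H:3]([CH2:9][CH:8]=[CH2:6])[CH:1]=[O:7])cc1`

`CO/[CH:3]=[CH:1]/[O:7][CH2:6][CH:8]=[CH2:9]>>CO[C@@H:3]([CH2:9][CH:8]=[CH2:6])[CH:1]=[O:7]`

Read from left to right, both reactions drawn here are of one class: each is a Claisen-type [3,3]-sigmatropic rearrangement of an allyl vinyl or allyl aryl ether, sulfide or amine.

The phenyl member and the methoxy member differ at one position: C3 bears a phenyl group in the phenyl member and a methoxy group, attached through its oxygen, in the methoxy member. The rest of the two reactants is identical. Each reactant is an ether whose oxygen O7 links two units: a vinyl unit, with a double bond between C1 and C3 and with O7 on C1, and an allyl unit, with O7 on C6 and a double bond between C8 and C9. In both reactions C3-C9 forms and O7-C6 breaks. C1-O7 rises to a double bond, C3-C1 drops to a single bond, C6-C8 rises to a double bond and C8-C9 drops to a single bond. The atoms C3, C1, O7, C6, C8 and C9 are the six atoms of the reacting ring. The varied group therefore sits directly on an atom that gains a bond, and its own bond to C3 stays intact. Each product is an aldehyde in which C1 carries the carbonyl oxygen O7. In it, C3 holds a hydrogen, the varied group, C1 and C9, and is a stereocentre as drawn. C9 is bonded to C8, and C8 and C6 share a terminal double bond.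

The geometries come from the gas phase for both media; electronic energy and the level B3LYP-D3(BJ)/def2-SVP apply to every barrier here; the zero of both barriers is the reactant at its lowest located minimum; at 1.0 kcal/mol or less a gap counts as too close to call. In the gas phase one finds a barrier of 26.6 kcal/mol for the phenyl member and of 23.3 kcal/mol for the methoxy member: the methoxy member has the lower barrier, by 3.3 kcal/mol. The phenyl member's barrier stands at 25.7 kcal/mol and the methoxy member's at 22.0 kcal/mol in a conductor-like polarizable continuum model of acetonitrile, a gap of 3.7 kcal/mol with the methoxy member as the lower. From the gas phase to the conductor-like model of acetonitrile the phenyl member's barrier moves by -0.9 kcal/mol and the methoxy member's by -1.3 kcal/mol: the gap (the methoxy member's barrier less the phenyl member's) goes from -3.3 kcal/mol to -3.7 kcal/mol and so moves by 0.4 kcal/mol. Among 1,479 counted pairs that 1,517 reactions of the class form, the sizes of the moves have these medians: 1.3 kcal/mol for a barrier, 0.4 kcal/mol for a gap; for eight of ten gaps the move is 1.0 kcal/mol or less; of the 855 pairs whose gap is called in the gas phase, the order in the conductor-like model of acetonitrile is the same in 730, the reverse in 1 and too close to call in 124; the count takes in this pair too. For a further pair of this class, the gap in the gas phase carries over to the conductor-like model of acetonitrile as it is, within 1.0 kcal/mol in eight cases of ten; a single barrier is another matter: its median move, 1.3 kcal/mol, is at least twice the gap's, 0.4 kcal/mol; what is counted is what the change of medium does to a pair's gap, not the error of the continuum model. Here the gap moves by 0.4 kcal/mol, which is within the allowance of 1.0 kcal/mol; the pair's order holds: the methoxy member has the lower barrier in the gas phase and in the conductor-like model of acetonitrile.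

How often such an estimate holds was counted on some computed cases of the class; for further cases it may hold less often.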